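`c1cnc2ccc(Cn3cc4ccc(-c5cn[n:5]([C@H:7]6[CH2:4][CH2:1][C@H:3]([OH:2])[CH2:8][CH2:6]6)c5)cc4n3)cc2c1`

Look first at the hydroxyl group on C3 and the pyrazole ring, joined through N5 to C7, which sit at opposite corners of a saturated carbon ring. Past the pyrazole come an indazole, a methylene link and a quinoline at the far end. Here is the whole compound: `c1cnc2ccc(Cn3cc4ccc(-c5cn[n:5]([C@H:7]6[CH2:4][CH2:1][C@H:3]([OH:2])[CH2:8][CH2:6]6)c5)cc4n3)cc2c1`

The motion is a cyclohexane ring leaving its chair. The ring C3-C1-C4-C7-C6-C8 is the part that moves, with the hydroxyl and the pyrazole riding on it and the aromatic tail trailing behind. Behind energies and geometries stands a neural network potential named OrbMol v2.

The forecaster began from the trans pair on C3 and C7, with O2 and N5 both equatorial, and took this start for a clean, deep minimum free of axial crowding. Leaving it meant forcing an end of the ring through a half-chair-like crest, where carbon-carbon bonds went towards eclipsing and angles widened, and that torsional cost was judged to resemble the parent ring. The substituents were given little say, on the mistaken premise that the trans pair could stay pseudo-equatorial in a twist form if the flattening took a sensible route; in a twist-boat, trans groups at opposite corners are either both isoclinal, or one pseudo-equatorial and the other pseudo-axial. The pyrazole was allowed to turn about the bond from C7 to N5, clear of the hydrogens on C4 and C6, adding only a trifle at the crest, while the fused aromatic arms counted as remote spectators. Hydrogen bonding offered no rescue, the forecaster reasoned, because O2 stayed too far from the pyrazole's other nitrogen even in a boat. The twist-boat end was therefore given the parent's strain, perhaps a touch more for mild pseudo-axial character at a single centre. The forecaster thus committed to a barrier and an endpoint both in line with the parent ring.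

Now for the calculation. The chair is the one in which O2 on C3 is equatorial and N5 on C7 is equatorial. The two minima are a chair and a boat-like form. The ring's puckering amplitude goes from 0.57 Å in the chair to 0.58 Å at the saddle and to 0.73 Å in the boat-like form. The scale is gas-phase electronic energy, from the starting form, unless said otherwise. The ring pays an 11.0 kcal/mol barrier in electronic energy to reach the saddle point. The path was followed from a single starting conformer. The forecast of 10.8 kcal/mol for the barrier in electronic energy came out 0.2 kcal/mol too low. The thermal treatment gives 11.2 kcal/mol as the free energy of activation at 298 K (low modes after Grimme). Counted from the start, the final form is 7.0 kcal/mol higher in electronic energy. The guess for the end minus the start in electronic energy, 6.0 kcal/mol, came out 1.0 kcal/mol too low. In free energy at 298 K the end lies at 7.3 kcal/mol against the start. The boat-like form sits behind a barrier of 4.0 kcal/mol in electronic energy for the way back. The potential approximates ωB97M-V with def2-TZVPD. Both end forms carry the same bonds, from the quinoline through to the hydroxyl. This is the first leg of a ring inversion; the way on to the other chair was not computed.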